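Start with what is drawn in `N[C@@H:2]([C:1]#[N:4])[CH2:5][CH3:7]`. C2 is the carbon in the middle of things: it carries an amino group, the cyano group made of C1 and N4, and an ethyl chain made of C5 and C7. The hydrogen H7 sits on C7, the methyl end of that chain. On the other side of the arrow stand two molecules, ethene `[CH2:7]=[CH2:5]` and the fragment `N[CH:2]=[C:1]=[NH:4]`, in which the amino group is still on C2 and H7 has moved to the nitrogen N4.

Reading the two sides against each other gives the list of changes. N4-H7 forms. C7-H7 breaks. C5-C2 breaks, and that cut sets the two-carbon piece free. C7-C5 rises to a double bond. C2-C1 rises to a double bond. C1-N4 drops to a double bond. Going round from H7 through C7, C5, C2, C1 and N4 brings us back to H7, and at the saddle point these reacting atoms form a ring of six atoms.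

The saddle point and the minima on both sides of it were optimised at B3LYP-D3(BJ)/def2-SVP in the gas phase; every other level is a single point on those geometries. Two questions are open. How high is the barrier for this fragmentation? And how much does that number move when the functional and the basis set are exchanged?

A word on conventions: what follows is electronic energy at B3LYP-D3(BJ)/def2-SVP in the gas phase wherever nothing else is named, with each barrier counted from the minimum at the reactant end of the path.

For the climb to the saddle point, the calculation gives a barrier of 63.9 kcal/mol in electronic energy above the minimum at the reactant end of the path at B3LYP-D3(BJ)/def2-SVP in the gas phase. On the same structures the calculation then gives a barrier of 71.2 kcal/mol in electronic energy above the minimum at the reactant end of the path at M06-2X/def2-TZVP//B3LYP-D3(BJ)/def2-SVP in the gas phase. The third level yields a barrier of 72.7 kcal/mol in electronic energy above the minimum at the reactant end of the path at ωB97M-V/def2-TZVP//B3LYP-D3(BJ)/def2-SVP in the gas phase.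

Next the energy of the step from end to end. The geometry's own level gives a reaction energy of 50.2 kcal/mol in electronic energy between the minima at the two ends of the path at B3LYP-D3(BJ)/def2-SVP in the gas phase. After that comes a reaction energy of 53.0 kcal/mol in electronic energy between the minima at the two ends of the path at M06-2X/def2-TZVP//B3LYP-D3(BJ)/def2-SVP in the gas phase. The remaining calculation gives a reaction energy of 53.6 kcal/mol in electronic energy between the minima at the two ends of the path at ωB97M-V/def2-TZVP//B3LYP-D3(BJ)/def2-SVP in the gas phase.

That leaves the shifts in the barrier, taken in the same order of levels. According to the calculation, going from B3LYP-D3(BJ)/def2-SVP to M06-2X/def2-TZVP//B3LYP-D3(BJ)/def2-SVP, in electronic energy in the gas phase, raises the barrier, counted from the minimum at the reactant end of the path, by 7.3 kcal/mol. For the other functional, going from B3LYP-D3(BJ)/def2-SVP to ωB97M-V/def2-TZVP//B3LYP-D3(BJ)/def2-SVP, in electronic energy in the gas phase, raises the barrier, counted from the minimum at the reactant end of the path, by 8.9 kcal/mol.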